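`Cl[C:5]#[N+:7][O-:2].[CH2:4]=[O:6]`

How do these two small molecules join into a ring, and what does the calculation say about the way there?

Let us begin with the bonds that have to be made and broken. Two bonds have to form, C5-O6 and O2-C4, and the whole change is drawn as `Cl[C:5]#[N+:7][O-:2].[CH2:4]=[O:6]>>Cl[C:5]1=[N:7][O:2][CH2:4][O:6]1`. Nothing is drawn as breaking outright; what the drawing shows is a change of bond type. O6-C4 drops to a single bond. C5-N7 is drawn triple on the left and double on the right. As drawn, from left to right, this step is a 1,3-dipolar cycloaddition of a nitrile oxide to a carbonyl group.

Now read the two molecules one at a time. In `[O-:2][N+:7]#[C:5]Cl` the carbon C5 carries the chlorine and is joined to N7, and N7 is joined to O2. N7 bears a formal plus charge and O2 a formal minus charge. In `[CH2:4]=[O:6]` the carbon C4 and the oxygen O6 form the carbonyl group, and C4 carries two hydrogens. C5 and O2 stand at the two ends of the chain O2, N7, C5, and each of them needs a new neighbour: O6 for C5, C4 for O2. In `Cl[C:5]1=[N:7][O:2][CH2:4][O:6]1` the ring runs C5, N7, O2, C4, O6 and back to C5, five atoms in all, the chlorine stays on C5, and the formal charges are gone.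

For the walk along the path, the level is B3LYP-D3(BJ)/def2-SVP in the gas phase and the energies are given in electronic energy, unless something else is named; a barrier is counted from the complex of the two partners. As for the bonds, charges are IAO charges and bond orders are Wiberg bond orders in the IAO basis. Along the path the bonds change in one stage. Keep your eye on the pairs C5 with O6 and O2 with C4, the atoms that have to join: 1% into the stretch of the path in which the bonds change, the electronic energy at B3LYP-D3(BJ)/def2-SVP in the gas phase stands at 5.0 kcal/mol above the complex of the two partners; C5-O6 is 2.42 Å long (bond order 0.04), O2-C4 is 2.44 Å long (0.09).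

Where does the transition state lie? The transition state lies at 38% of the stretch of the path in which the bonds change. How far have the bond changes come by then? Judged by how far the bond changes have come, the transition state is early. And how high is it? The calculation gives an 11.5 kcal/mol barrier in electronic energy above the complex of the two partners at B3LYP-D3(BJ)/def2-SVP in the gas phase. Beside it stands a 12.3 kcal/mol barrier in electronic energy above the complex of the two partners at ωB97M-V/def2-TZVP//B3LYP-D3(BJ)/def2-SVP in the gas phase.

Now read C5-O6 and O2-C4 once more: 96% into the stretch of the path in which the bonds change, the electronic energy at B3LYP-D3(BJ)/def2-SVP in the gas phase stands at 30.6 kcal/mol below the complex of the two partners; C5-O6 is 1.42 Å long (bond order 0.98), O2-C4 is 1.55 Å long (0.88). At 96% of that stretch the path is not yet at its end: the energy there lies 6.3 kcal/mol above the minimum at the product end of the path. The step as a whole comes with a -36.9 kcal/mol reaction energy in electronic energy between the minima at the two ends of the path at B3LYP-D3(BJ)/def2-SVP in the gas phase. This step's reaction energy is better taken from ωB97M-V/def2-TZVP, which on the same geometries gives -46.3 kcal/mol.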